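Take the reaction as drawn, and begin with what sits on and next to the reacting atoms: `C[C:5](/[CH:2]=[N:9]/c1ccc(OC(F)(F)F)cc1)=[N+:7]=[N-:3]>>C[c:5]1[cH:2][n:9](-c2ccc(OC(F)(F)F)cc2)[n:3][n:7]1`. The step drawn here, read from left to right, is a ring closure of an alpha-diazoimine to a 1,2,3-triazole.

How many molecules take part? One: everything that reacts lies in a single open-chain reactant, and the product holds the same atoms. What does C5 carry? It carries a methyl group and is bonded to C2. C5 is also the carbon of the diazo group: it is doubly bonded to N7, and N7 is doubly bonded to the terminal N3. As drawn, N7 bears a formal positive charge and N3 a formal negative one. C2 carries one hydrogen, and a double bond joins it to the imine nitrogen N9. And what sits on N9? An aryl group: a phenyl ring with a trifluoromethoxy group in the para position to the nitrogen.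

Now read along the chain: N9, C2, C5, N7, N3. That is five atoms, with N9 at one end and N3 at the other. Which bond has to be made? N9-N3 forms, so a ring closes. It is the one bond that forms in this step, and none breaks. Inside the chain, N9-C2 and C5-N7 drop to single bonds, and C2-C5 gains double-bond character.

What is new in the product is a five-membered ring of two carbons and three nitrogens. N9 is now a ring nitrogen bearing the aryl group, N3 and N7 carry no substituent, and the formal charges are gone.

Electronic energies in the gas phase, barriers from the minimum at the reactant end of the path; both levels on geometries from B3LYP-D3(BJ)/def2-SVP. +2.3 kcal/mol: by so much this step's barrier moves from B3LYP-D3(BJ)/def2-SVP, 6.8 kcal/mol, to ωB97M-V/def2-TZVP, 9.1 kcal/mol. Of its class 31 steps are computed alike: for them that move has a median of +2.3 kcal/mol, and eight of ten lie between +2.1 kcal/mol and +2.3 kcal/mol: this step lies at the upper edge of that span. What to allow for on a next step of this class computed alike: 0.2 kcal/mol around the barrier at B3LYP-D3(BJ)/def2-SVP with the class's median added, as in eight of ten or more of these steps. On this step itself 6.8 kcal/mol with the median added gives 9.1 kcal/mol, 0.0 kcal/mol from the 9.1 kcal/mol at ωB97M-V/def2-TZVP: within that allowance; with nothing added the two barriers lie 2.3 kcal/mol apart; this step is one of the 31 steps counted.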